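`C[C:9]([CH3:1])=[C:4](C)[CH-:8][N+:10]#[C:2]c1ccccc1F`

H1-C2 has to form and H1-C1 has to break in `C[C:9]([CH3:1])=[C:4](C)[CH-:8][N+:10]#[C:2]c1ccccc1F>>C[C:9](=[CH2:1])/[C:4](C)=[CH:8]\[N:10]=[CH:2]\c1ccccc1F`. The step drawn here, read from left to right, is a [1,6] shift of hydrogen from a methyl group, cis to the dipole on the far carbon of the vinyl group, to the nitrile carbon of a C-vinyl nitrile ylide, giving a 2-azatriene.

The rest of the chain has to shift too. C1-C9 rises to a double bond, C4-C8 rises to a double bond, C9-C4 drops to a single bond, and C2-N10 drops from a triple to a double bond. C8-N10 is drawn single on both sides. The reactant has formal charges, minus on C8 and plus on N10; the product has none. Substituents to keep in mind: C1 is a methyl carbon on C9, which also holds another methyl group, C4 holds a methyl group, and C2 holds the fluorophenyl ring.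

Open questions for the saddle point: is H1 nearer C1 or nearer C2? How far has each of the two bonds come? What happens in the chain, and what charge does the moving hydrogen carry? Then: how high is the climb, and where does the step end?

Bond orders are Wiberg bond orders in the IAO basis and charges are IAO charges, at B3LYP-D3(BJ)/def2-SVP. The reactant has H1-C1 measuring 1.11 Å at the reactant end of the path. At the saddle point, H1-C1 at the transition state, 1.27 Å, is shorter than H1-C2, 1.47 Å. The new bond ends up with H1-C2 measuring 1.10 Å at the product end of the path.

Now the bond orders at the saddle point: it has a bond order of 0.35 for H1-C2 at the transition state and a bond order of 0.58 for H1-C1. H1-C2 has covered 38% of the way to its product bond order, and H1-C1 has covered 39% of the way to its product bond order. H1-C1 and H1-C2 are about equally far along at the transition state. The transition state is early, and the path has a single stage.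

Along the chain, the saddle point has a bond order of 1.22 for C1-C9 at the transition state and a bond order of 1.26 for C4-C8. Two other bonds there show a bond order of 1.50 for C9-C4 and a bond order of 1.44 for C8-N10.

What about the charges on the atoms involved in the move? The calculation puts 0.13 e on H1 at the reactant end of the path and 0.13 e on H1 at the transition state. The donor carbon has -0.39 e on C1 at the reactant end of the path and -0.36 e on C1 at the transition state. The receiving carbon has -0.06 e on C2 at the reactant end of the path and 0.00 e on C2 at the transition state.

Now the energy. What follows is free energy (low modes after Grimme, 1 M) at PBE0-D3(BJ)/def2-TZVP on geometries from B3LYP-D3(BJ)/def2-SVP in the gas phase, with each barrier counted from the reactant at its lowest located minimum, wherever nothing else is named. The climb comes out as a barrier of 10.3 kcal/mol in free energy (low modes after Grimme, 1 M) above the reactant at its lowest located minimum at PBE0-D3(BJ)/def2-TZVP//B3LYP-D3(BJ)/def2-SVP in the gas phase. The step closes with a reaction energy that comes to -23.6 kcal/mol in free energy (low modes after Grimme, 1 M) between the reactant and the product, each at its lowest located minimum at PBE0-D3(BJ)/def2-TZVP//B3LYP-D3(BJ)/def2-SVP in the gas phase.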